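A: Read the two dienes as drawn, `[CH2:8]=[CH:7][CH2:4][C@:1](C)([CH:5]=[CH2:6])NC(=O)OC` and `[CH2:8]=[CH:7][CH2:4][C@@:1](C)([CH:5]=[CH2:6])C(=O)OCC`. C1 is quaternary in both and carries a methyl group, an allyl arm running through C4, C7 and C8, and a vinyl arm running through C5 and C6.

B: And the one group that differs?

A: It stands on C1 itself: the methoxycarbonylamino group, joined through its nitrogen, in one member, and the ethoxycarbonyl group, joined through its carbonyl carbon, in the other. C1 is an atom of the breaking bond: C4-C1 breaks, and C8-C6 forms at the other end of the chain. C1-C5 and C7-C4 rise to double bonds, while C8-C7 and C5-C6 drop to single bonds.

B: What would one expect from those structures?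

A: The forecaster reasoned that C1 would become the end of a developing allyl fragment with partial radical and cationic character. It expected the nitrogen lone pair to feed into the antibonding orbital of the breaking bond and to stabilize that centre. The carbonyl on the nitrogen should temper this push and leave part of it in place. The forecaster thought that conjugation in the product would pull the transition state down as well. The ester carbon was thought to offer only weaker conjugation through its carbonyl and no lone-pair push. The forecaster concluded that the methoxycarbonylamino member would have the lower barrier, and it guessed a value for the gap.

B: Unless something else is named, an energy here is an electronic energy at ωB97M-V/def2-TZVP on geometries from B3LYP-D3(BJ)/def2-SVP in the gas phase, and a barrier is counted from the reactant at its lowest located minimum. The blind forecast that the methoxycarbonylamino member would have the lower barrier does not hold: the barrier in electronic energy above the reactant at its lowest located minimum at ωB97M-V/def2-TZVP//B3LYP-D3(BJ)/def2-SVP in the gas phase for the ethoxycarbonyl member, 43.6 kcal/mol, is lower than that for the methoxycarbonylamino member, 45.7 kcal/mol. On the size of the gap, the blind forecast of 3.0 kcal/mol for the gap by which the methoxycarbonylamino member would lie below the other, both barriers taken in electronic energy above the reactant at its lowest located minimum at ωB97M-V/def2-TZVP//B3LYP-D3(BJ)/def2-SVP in the gas phase, came out 5.1 kcal/mol too large.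

A: For the change of group itself, the barrier in electronic energy above the reactant at its lowest located minimum at ωB97M-V/def2-TZVP//B3LYP-D3(BJ)/def2-SVP in the gas phase of the ethoxycarbonyl member lies 2.1 kcal/mol below that of the methoxycarbonylamino member.

B: Now the transition states. What shapes do they have?

A: The transition state of the methoxycarbonylamino member is a boat, with the reacting atoms in a ring of six. That of the ethoxycarbonyl member is a boat with a ring of six, s-cis.

B: The varied group sits on C1. Take C4-C1 and then C8-C6: what lengths come out?

A: In the optimised structure, C8-C6 at the transition state of the methoxycarbonylamino member, 2.37 Å, is longer than C4-C1, 2.31 Å. For the other member, C4-C1 at the transition state of the ethoxycarbonyl member, 2.32 Å, is shorter than C8-C6, 2.36 Å. Bond orders are Wiberg bond orders in the IAO basis, at B3LYP-D3(BJ)/def2-SVP.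

B: On that measure, which bond stands further along in each member?

A: At the transition state of the methoxycarbonylamino member, C8-C6 is less advanced than C4-C1. C4-C1 is further along than C8-C6 at the transition state of the ethoxycarbonyl member.

B: And set side by side?

A: The two members are about the same in the C8-C6 distance, the C4-C1 distance, the share of its change in bond order that C8-C6 has made and the share of its change in bond order that C4-C1 has made, all at the transition state. Along the path, the transition state is central in both members.

B: Where does each step end?

A: The reaction energy in electronic energy between the separate, relaxed molecules of the two sides at ωB97M-V/def2-TZVP//B3LYP-D3(BJ)/def2-SVP in the gas phase for the methoxycarbonylamino member, -3.6 kcal/mol, and that for the ethoxycarbonyl member, -2.6 kcal/mol, are about the same.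

B: One last look at the two barriers, taken at the level of the geometries.

A: The barrier in electronic energy above the reactant at its lowest located minimum at B3LYP-D3(BJ)/def2-SVP in the gas phase for the methoxycarbonylamino member, 36.2 kcal/mol, is higher than that for the ethoxycarbonyl member, 33.7 kcal/mol.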